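`[N-:2]=[N+:1]=[O:3].CC(C)O[CH:5]=[CH2:9]`

The ring in which the bonds change has five atoms, C5, N2, N1, O3 and C9, and it exists on the product side alone: `[N-:2]=[N+:1]=[O:3].CC(C)O[CH:5]=[CH2:9]>>CC(C)O[C@@H:5]1[N:2]=[N:1][O:3][CH2:9]1`. The step drawn here, read from left to right, is a 1,3-dipolar cycloaddition of nitrous oxide to an alkene. On the left stand two separate molecules. Nitrous oxide is a chain of three atoms, N2, N1 and O3, drawn with a negative formal charge on the end nitrogen N2 and a positive formal charge on N1, the nitrogen in the middle. The alkene is isopropyl vinyl ether, with its double bond between C5 and C9. C5 carries the ether oxygen, with its isopropyl group, and one hydrogen; C9 is a methylene end. On the right stands one molecule, the five-membered ring, with no formal charges left. Two new bonds close it: O3-C9 forms at the methylene end, and N2-C5 forms at the carbon that bears the ether oxygen. O3-N1 drops to a single bond, and C9-C5 drops to a single bond. C5 is a stereocentre in the product, drawn with one configuration. The two reaction energies told here are taken between the separate, relaxed molecules of the two sides, as the product side's energy less the reactant side's; the geometries, the harmonic frequencies and the energies all come from one level, B3LYP-D3(BJ)/def2-SVP in the gas phase; throughout this class two molecules become one. In electronic energy the reaction energy is -5.2 kcal/mol, with zero-point energy -2.2 kcal/mol: this step's correction comes to +3.0 kcal/mol. Zero-point energy is what vibrations hold even at absolute zero; where two molecules join, part of their translation and rotation turns into new vibrations, which add to the product side's zero-point energy. Over 22,029 computed steps of every class in which two molecules become one (up to 28 non-hydrogen atoms), the middle one of the corrections is +4.5 kcal/mol; four in five stay between +3.4 kcal/mol and +5.6 kcal/mol; for a step whose class is not counted, that gives: electronic reaction energy plus 4.5 kcal/mol, margin 1.1 kcal/mol. That count is mostly of cycloadditions, though, and a whole class of any kind can lie outside its margin. For the 152 steps counted in this class alone the correction has a median of +3.0 kcal/mol and spans +2.5 kcal/mol to +3.4 kcal/mol in four cases of five; this step lies inside that range. On a further step of the class the estimate of the reaction energy with zero-point energy is its electronic reaction energy plus 3.0 kcal/mol, give or take 0.5 kcal/mol (how far that range reaches from its median); both margins are on the correction between the two kinds of energy, neither on the level's own error. For this step the count of molecules alone leads to -0.7 kcal/mol, the calculation to -2.2 kcal/mol: a gap of 1.5 kcal/mol, outside the count's margin of 1.1 kcal/mol. The class's rule on this step: -5.2 kcal/mol plus 3.0 kcal/mol gives -2.2 kcal/mol, which is the computed value to the tenth; on this step the class's rule is the closer of the two.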